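I start with the drawing. The trifluoroacetyl member runs as `CO[C:9](=[CH2:3])[O:5][CH2:8][C:1](C(=O)C(F)(F)F)=[CH2:4]>>CO[C:9]([CH2:3][CH2:4][C:1](C(=O)C(F)(F)F)=[CH2:8])=[O:5]`. The dimethylcarbamoyl member runs as `CO[C:9](=[CH2:3])[O:5][CH2:8][C:1](C(=O)N(C)C)=[CH2:4]>>CO[C:9]([CH2:3][CH2:4][C:1](C(=O)N(C)C)=[CH2:8])=[O:5]`. Everything in the two drawings is alike except one group.

C9 carries a methoxy group and O5, and it is double-bonded to the methylene end C3. O5 is joined to C8, C8 to C1, and C1 is double-bonded to the methylene end C4. C3-C4 forms and O5-C8 breaks. C9-O5 rises to a double bond, and so does C8-C1. C3-C9 and C1-C4 each drop to a single bond. So a methyl ester forms at C9, and C8 ends as a methylene end on C1. The reacting atoms C3, C4, C1, C8, O5 and C9 make a ring of six.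

The one change sits on C1. No bond forms or breaks at C1 itself. It is bonded to C4, an end of C3-C4, and to C8, an end of O5-C8. In one member C1 carries a carbonyl with a trifluoromethyl group on it. In the other C1 carries a carbonyl bonded to a nitrogen with two methyl groups.

The forecaster reasoned that the two oxygens on C9 would make C3 a nucleophile and C4 its acceptor. The forecaster thought that a group on C1 would pull electron density out of C4. It reasoned that the trifluoroacetyl group would pull strongly. It argued that the nitrogen lone pair would feed the carbonyl of the dimethylcarbamoyl group and blunt its pull. The forecaster expected the trifluoroacetyl member to have the lower barrier, and it guessed the size of the gap.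

Barriers are counted from the reactant at its lowest located minimum; unless something else is named they are given in electronic energy, in the gas phase, at ωB97M-V/def2-TZVP//B3LYP-D3(BJ)/def2-SVP. The members are compared by their boat transition states, and the chair ones are left out. The blind forecast that the trifluoroacetyl member would have the lower barrier holds: the barrier in electronic energy above the reactant at its lowest located minimum at ωB97M-V/def2-TZVP//B3LYP-D3(BJ)/def2-SVP in the gas phase for the trifluoroacetyl member, 18.6 kcal/mol, is lower than that for the dimethylcarbamoyl member, 24.3 kcal/mol. On the size of the gap, the blind forecast of 4.0 kcal/mol for the gap by which the trifluoroacetyl member would lie below the other, both barriers taken in electronic energy above the reactant at its lowest located minimum at ωB97M-V/def2-TZVP//B3LYP-D3(BJ)/def2-SVP in the gas phase, came out 1.7 kcal/mol too small, which counts as a hit. For the comparison ahead, the barrier in electronic energy above the reactant at its lowest located minimum at ωB97M-V/def2-TZVP//B3LYP-D3(BJ)/def2-SVP in the gas phase of the trifluoroacetyl member lies 5.7 kcal/mol below that of the dimethylcarbamoyl member. I check the geometry's own level as well. The barrier in electronic energy above the reactant at its lowest located minimum at B3LYP-D3(BJ)/def2-SVP in the gas phase for the trifluoroacetyl member, 13.1 kcal/mol, is lower than that for the dimethylcarbamoyl member, 18.5 kcal/mol.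

Now each transition state. I take the breaking bond O5-C8, then the forming bond C3-C4. The bond orders are of Wiberg's kind, in the IAO basis and the charges are IAO charges, at B3LYP-D3(BJ)/def2-SVP. The share of its change in bond order that O5-C8 has made at the transition state of the trifluoroacetyl member, 23%, is smaller than that at the transition state of the dimethylcarbamoyl member, 35%. At O5 itself, the charge on O5 at the transition state of the trifluoroacetyl member, -0.36 e, is more positive than that at the transition state of the dimethylcarbamoyl member, -0.40 e.

Next I look at C3-C4 and the carbons C3, C4 and C8. The two members are about the same in the share of its change in bond order that C3-C4 has made, the charge on C3, the charge on C8 and the charge on C4, all at the transition state.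

Inside each member I set the two bonds against each other. At the transition state of the trifluoroacetyl member, O5-C8 is less advanced than C3-C4. Turning to the other member, at the transition state of the dimethylcarbamoyl member, C3-C4 and O5-C8 are about equally far along.

Where on the path does the saddle point sit? The transition state is early in both members.

And where does the step end? The reaction energy in electronic energy between the separate, relaxed molecules of the two sides at ωB97M-V/def2-TZVP//B3LYP-D3(BJ)/def2-SVP in the gas phase for the dimethylcarbamoyl member, -39.1 kcal/mol, and that for the trifluoroacetyl member, -38.5 kcal/mol, are about the same.

Does the share of change in O5-C8 go along with the barrier in this pair?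

In this pair the lower barrier in electronic energy above the reactant at its lowest located minimum at ωB97M-V/def2-TZVP//B3LYP-D3(BJ)/def2-SVP in the gas phase goes with the smaller share of its change in bond order that O5-C8 has made at the transition state.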